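The forecaster could see the structures, the bonds that change, the level and the medium, and it could see no number from the calculation. The reaction as drawn is `c1c2c(cccc2ccc1)-c1[c:5]([O-:7])c(=O)c2c(cc(Br)cc2Br)o1.[CH3:4][Cl:3]>>[c:5]1(c(-c2c3ccccc3ccc2)oc2c(c1=O)c(cc(c2)Br)Br)[O:7][CH3:4].[Cl-:3]`. In kind, the step is a displacement of halide from an alkyl halide by an aryloxide. On the left O7 carries the negative charge and is bonded to C5 of the ring, and C5 stands next to the ring carbonyl carbon. C4 is the methyl carbon of chloromethane, joined to Cl3. On the right O7 carries that methyl group and chloride stands alone. The two drawn changes are these: O7-C4 forms and C4-Cl3 breaks.

The forecaster reasoned that the charge on O7 would spread into the neighbouring carbonyl and the ring, but it was mistaken about the carbonyl, which is cross-conjugated: resonance carries the charge to the ring carbon that bears the naphthyl group. It judged that the spreading it had assumed would make O7 a weak nucleophile for an oxygen anion. The forecaster thought the two bromine atoms and the ring oxygen would draw off further density. It expected the naphthyl group to stabilise the anion as well. The forecaster reasoned that this anion should face a clearly greater electronic climb than a simple phenoxide. It reasoned that joining two molecules into one should cost further free energy because translational and rotational motion would be lost. The barrier should be the two costs combined, in the forecaster's view. The forecaster argued that a stabilised anion should shift the transition state somewhat toward the product side. It expected C4-Cl3 to be clearly stretched from its normal length there. It expected O7-C4 to be shortened compared with an early gas-phase transition state.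

A neural network potential named OrbMol v2 yielded both geometries and energies. Barriers count from the isolated molecules, in gas-phase free energy (298 K and 1 atm, low modes treated after Grimme), where nothing else is named. For this step the calculation arrives at a barrier of 21.1 kcal/mol. The blind forecast of 21.0 kcal/mol for the barrier lay 0.1 kcal/mol too low. Comparing the two sides of the step, it has a 5.9 kcal/mol reaction energy between the separated, relaxed molecules of the two sides. The path started from a single initial conformer.

What do the bonds look like at the transition state? GFN2-xTB gave the Wiberg bond orders and the charges. The saddle-point structure carries O7-C4 with a bond order of 0.37 at the saddle, C4-Cl3 with a bond order of 0.51 and C5-O7 with a bond order of 1.32. And where does the charge stand? The substrate has given up charge at the saddle point, and the chloromethane has taken up charge at the transition state.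

Now the distances. Chloromethane on the reactant side has C4-Cl3 at 1.80 Å at the reactant end of the path. The saddle-point structure has C4-Cl3 of length 2.28 Å at the saddle. The guess of 2.17 Å for C4-Cl3 proved 0.11 Å too short. The new bond in the product has O7-C4 at 1.44 Å at the end of the path, and the saddle point shows O7-C4 measuring 1.98 Å at the saddle. The forecast of 1.93 Å for O7-C4 proved 0.05 Å too short. The potential aims to copy ωB97M-V in def2-TZVPD. In a polar solvent, which stabilises the halide ion, such an alkylation as a rule runs downhill; the uphill reaction energy holds for the gas phase.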